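`COC(=O)[C@:3]12[C@@](C)(OC)C[C@H:9]([CH:1]=[N:5]1)[N:4]=[N:7]2`

An ester group sits on C3 of the bicyclic reactant, and the ring carbon next to C3 bears a methyl group and a methoxy group: `COC(=O)[C@:3]12[C@@](C)(OC)C[C@H:9]([CH:1]=[N:5]1)[N:4]=[N:7]2>>COC(=O)[C:3]1=[N:5][CH:1]=[CH:9]C[C@]1(C)OC.[N:4]#[N:7]`. The step drawn here, read from left to right, is a retro-Diels-Alder loss of dinitrogen from the bicyclic adduct of an azine and an alkene. C3 and C9 are the bridgeheads of the reactant. Three bridges of two atoms each link them. One bridge is the pair N7 and N4, with N7 on C3 and N4 on C9, and N7-N4 is drawn as a double bond. The second is the pair N5 and C1, with N5 on C3 and C1 on C9, and C1-N5 is also drawn as a double bond. The third is saturated: the carbon with the methyl and methoxy groups stands on C3, and a methylene group stands on C9. The reactant holds three six-membered rings. C3 bears no hydrogen, and its four neighbours are the ester carbon, N5, N7 and the carbon with the methyl and methoxy groups. C9 and C1 bear one hydrogen each. Two bonds break as drawn, C3-N7 and N4-C9, and N4 and N7 leave as dinitrogen, in which N7-N4 rises to a triple bond. The other product is a monocyclic six-membered ring with one nitrogen atom. In this ring C3-N5 rises to a double bond, C9-C1 rises to a double bond, and C1-N5 drops to a single bond. The geometries come from B3LYP-D3(BJ)/def2-SVP; the barriers, electronic energies in the gas phase, count from the reactant at its lowest located minimum. 4.8 kcal/mol at B3LYP/def2-SVP, 6.0 kcal/mol at B3LYP-D3(BJ)/def2-SVP: this step's barrier moves by +1.2 kcal/mol between the two. Eight of ten of the 376 steps of its class computed alike show a move between +0.1 kcal/mol and +0.6 kcal/mol, with a median of +0.3 kcal/mol: this step lies over the upper end of that span. In the median the class hardly moves, by +0.3 kcal/mol: what matters is the allowance; for a next step computed alike expect the barrier at B3LYP-D3(BJ)/def2-SVP within 0.3 kcal/mol of its barrier at B3LYP/def2-SVP plus the class's median: the sum lay that near in eight of ten or more of the steps counted. With nothing added this step's barriers at B3LYP/def2-SVP and at B3LYP-D3(BJ)/def2-SVP lie 1.2 kcal/mol apart; once the median is added the distance is 0.9 kcal/mol (the sum: 5.1 kcal/mol): outside the allowance. This step is itself among the 376 steps counted.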